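Consider the reactant end of the path, where no bond has yet started to change; the step as drawn, with its reacting atoms labelled, is `CCO[C:1]1=[C:3](C(=O)OC)[C@@H:6]2O[C@H:4]1[CH:5]=[CH:2]2>>CCO[c:1]1[c:3](C(=O)OC)[cH:6]o[cH:4]1.[CH:2]#[CH:5]`. As drawn, from left to right, this step is a retro-Diels-Alder loss of an alkyne from a 7-oxanorbornadiene to a furan.

The reactant, `CCO[C:1]1=[C:3](C(=O)OC)[C@@H:6]2O[C@H:4]1[CH:5]=[CH:2]2`, is a bicycle with three bridges between two ring-junction carbons, C4 and C6, each of which carries one hydrogen. One bridge is a lone oxygen atom, bonded to both C4 and C6. Another is the two-carbon unit of C5 and C2, joined by a double bond, with one hydrogen on each carbon and no substituent; C5 is attached to C4, and C2 to C6. The third is the two-carbon unit of C1 and C3, also joined by a double bond. It bears the two substituents of the molecule: an ethoxy group on C1, attached through its oxygen, and a methyl ester group on C3, attached through its carbonyl carbon. C1 is attached to C4, and C3 to C6.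

Two bonds break in this step, C6-C2 and C4-C5, and none forms as drawn. Each of the two runs from a ring-junction carbon to an unsubstituted alkene carbon. The surroundings of the two ring-junction carbons differ: C6 has the bridge oxygen and the ester-bearing C3 as neighbours, whereas C4 has the bridge oxygen and the ethoxy-bearing C1.

One product is the furan `CCO[c:1]1[c:3](C(=O)OC)[cH:6]o[cH:4]1`, a five-membered ring of C1, C3, C6, the oxygen and C4. The ethoxy group stays on C1 and the ester group on C3, so the two substituents occupy adjacent ring carbons, and C4 and C6 keep their hydrogens on either side of the ring oxygen. The other product is acetylene, `[CH:2]#[CH:5]`, made up of C2 and C5 with their hydrogens. With the furan written with localised double bonds, C6-C3 rises to a double bond, C1-C4 rises to a double bond, and C3-C1 drops to a single bond. C5-C2 is a double bond in the reactant and the triple bond of acetylene in the product.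

At B3LYP-D3(BJ)/def2-SVP in the gas phase: electronic energies, counted from the minimum at the reactant end of the path; a bond's progress is the share made of its change in Wiberg bond order between the path's two ends. 42.3 kcal/mol up to the saddle point, +20.7 kcal/mol from end to end of the path. The saddle point has C6-C2 at 2.13 Å (bond order 0.39) and C4-C5 at 2.27 Å (bond order 0.33). 63%: so far, on the mean, the two breaking bonds have come at the saddle point; over 90 steps of the class, computed alike, the median is 60%, and the middle eight tenths run from 59% to 62%: this step lies at the upper edge of that span, within a point of its end. Halved at the median of their reaction energies, +11.2 kcal/mol, these steps show a median of 60% at the saddle points of the less uphill half and of 61% in the other half: within a point of each other: in this class the two halves do not part; this step is of the more uphill half. Three classes computed alike, in the order of their median reaction energies, each with that median and with the median of how far the bonds have come at its saddle points: 3,848 steps of the kind a Diels-Alder reaction: -34.9 kcal/mol, 35%; 43 steps of the kind a retro-Diels-Alder loss of an alkene from a bicyclooctadiene to an arene: -10.3 kcal/mol, 50%; this step's own class, 90 steps: +11.2 kcal/mol, 60%. A next step of this step's class has 2 points to allow for around the class's median: eight of ten or more of its steps keep within that.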